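Four bonds to hydrogen have to change in `COC(=O)C[NH2+:4][BH3-:6].C[C:5](C(F)F)=[O:2]>>COC(=O)C[NH:4][BH2:6].C[C@@H:5](C(F)F)[OH:2]`: H4-O2 and H6-C5 form, H4-N4 and B6-H6 break. C5-O2 drops to a single bond. I read the left side first. In `[BH3-:6][NH2+:4]CC(=O)OC` the nitrogen N4 carries a formal plus charge and holds H4, and the boron B6 bonded to it carries a formal minus charge and holds H6. In `C[C:5](=[O:2])C(F)F` the carbon C5 bears a methyl group and a difluoromethyl group and is double bonded to O2. On the right stand `[BH2:6][NH:4]CC(=O)OC`, where N4 and B6 have each given up one hydrogen, and `C[C@H:5]([OH:2])C(F)F`, where C5 holds the former H6 and O2 holds the former H4. B6 and N4 stay bonded to each other on the right. The ester group is drawn alike on both sides of the arrow. H6 moves from boron to carbon, and H4 moves from nitrogen to oxygen. Each hydrogen has an old partner and a new one.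

The step drawn here, read from left to right, is a transfer of two hydrogens from an amine borane to a carbonyl group.

Two conventions come in here, both plain bookkeeping. The level is B3LYP-D3(BJ)/def2-SVP in the gas phase, the energies are given in electronic energy and a barrier is counted from the complex of the two partners, unless something else is named. By bond order is meant the Wiberg bond order in the IAO basis, by charge the IAO charge.

Now the path, with an eye on the four bonds at H4 and H6: at 3% of the stretch of the path in which the bonds change, the electronic energy at B3LYP-D3(BJ)/def2-SVP in the gas phase is 3.1 kcal/mol above the complex of the two partners, with H4-O2 at 1.77 Å (bond order 0.07), H6-C5 at 2.02 Å (0.07), H4-N4 at 1.03 Å (0.81), B6-H6 at 1.23 Å (0.88).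

How high is the barrier for this step? The path itself has a barrier of 7.4 kcal/mol at B3LYP-D3(BJ)/def2-SVP in the gas phase, in electronic energy, above the complex of the two partners. A second calculation gives a barrier of 11.4 kcal/mol at ωB97M-V/def2-TZVP//B3LYP-D3(BJ)/def2-SVP in the gas phase, in electronic energy, above the complex of the two partners.

Where does the transition state lie on the way from the left side of the arrow to the right? 37% of the stretch of the path in which the bonds change lies before the transition state, and judged by how far the bond changes have come at the transition state, 36% on average (under 40% early, over 60% late), the transition state is early; the per cent of the stretch says where it lies on the way, which is another measure.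

Do H4-O2 and H4-N4, the two bonds at H4, change one after the other or side by side? Along the path H4-O2 and H4-N4 change together. H4-O2 has made half of its change by 44% of the stretch of the path in which the bonds change, and H4-N4 has made half of its change by 45% of that stretch. Along the path the bonds change in one stage.

Past the transition state, look again at the same four bonds around H4 and H6: at 99% of the stretch of the path in which the bonds change, the electronic energy at B3LYP-D3(BJ)/def2-SVP in the gas phase is 14.7 kcal/mol below the complex of the two partners, with H4-O2 at 0.97 Å (bond order 0.81), H6-C5 at 1.11 Å (0.87), H4-N4 at 1.96 Å (0.06), B6-H6 at 1.92 Å (0.06).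

At 99% of that stretch the path is not yet at its end: the energy there lies 6.4 kcal/mol above the minimum at the product end of the path. The whole step carries a reaction energy of -21.1 kcal/mol at B3LYP-D3(BJ)/def2-SVP in the gas phase, in electronic energy, between the minima at the two ends of the path.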